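What barrier does this step have in two kinds of calculation, and how much do I allow for on a next step of its kind? Let us begin with the groups on the reacting atoms, read from the drawing: `[H]/[N:2]=[C:3](/C)C#C.O=[CH:5][OH:1]>>C#C[CH:3](C)[NH2:2].O=[C:5]=[O:1]`. A carbon-hydrogen bond forms, a hydrogen-nitrogen bond forms, a carbon-hydrogen bond breaks, a hydrogen-oxygen bond breaks, a carbon-oxygen single bond becomes a double bond and a carbon-nitrogen double bond becomes a single bond: this pattern the step shares with the other members of its class, steps that start from two molecules, all from a public data set, all recomputed alike. For the class it counts which bonds change and which of them share an atom, nothing else in the molecules; no member has more than 8 non-hydrogen atoms. Take the left-hand molecule, `[H]/[N:2]=[C:3](/C)C#C`, first. It is an imine: C3 carries a methyl group and an ethynyl group, and its double bond runs to N2, which bears one hydrogen. The partner, `O=[CH:5][OH:1]`, is formic acid: C5 carries H5, a doubly bonded oxygen and O1, and O1 carries H1. Now the changes. C3-H5 forms and C5-H5 breaks: H5 passes from the carbon of the acid to the imine carbon. N2-H1 forms and O1-H1 breaks: H1 passes from the oxygen of the acid to the imine nitrogen. C3-N2 drops to a single bond, and C5-O1 rises to a double bond. At the saddle point the reacting atoms form a ring of six atoms: C3, H5, C5, O1, H1 and N2. The products are the amine `C#C[CH:3](C)[NH2:2]`, in which C3 now bears the former H5 and N2 bears two hydrogens, the former H1 among them, and carbon dioxide, `O=[C:5]=[O:1]`, with C5 double-bonded to both oxygens. Electronic energies in the gas phase, barriers from the separated molecules; both levels on geometries from B3LYP-D3(BJ)/def2-SVP. Between B3LYP/def2-SVP and B3LYP-D3(BJ)/def2-SVP this step's barrier moves by -4.7 kcal/mol: from 19.8 kcal/mol to 15.1 kcal/mol. The class's own record, 31 steps computed alike: a median move of -4.7 kcal/mol, eight of ten from -5.7 kcal/mol to -3.8 kcal/mol: this step lies inside that span. The barrier at B3LYP-D3(BJ)/def2-SVP of a next step computed alike is estimated by its barrier at B3LYP/def2-SVP with the class's median added, give or take 1.0 kcal/mol: of the steps counted, eight of ten or more bear that out. This step's own barriers, 19.8 kcal/mol at B3LYP/def2-SVP and 15.1 kcal/mol at B3LYP-D3(BJ)/def2-SVP, differ by 4.7 kcal/mol; the class's median added gives a sum of 15.1 kcal/mol, 0.0 kcal/mol away: within the allowance. This step is itself among the 31 steps counted.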